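The drawn reaction, `[CH2:9]=[N+:2]=[N-:4].c1cc(C[C:3]#[CH:5])co1>>c1cc(C[C:3]2=[CH:5][N:4]=[N:2][CH2:9]2)co1`, places a furan ring one methylene group away from the triple bond: C3 bears that methylene group and C5 bears a hydrogen. On the other molecule, C9 carries two hydrogens, N2 carries the formal positive charge and N4 the formal negative one. The step drawn here, read from left to right, is a 1,3-dipolar cycloaddition of a diazo compound to an alkyne. Partner A is `[CH2:9]=[N+:2]=[N-:4]`, which bears N2, N4 and C9, and partner B is `[CH:5]#[C:3]Cc1ccoc1`, which bears C3 and C5. Two bonds have to form, C9-C3 and N4-C5. C9-N2 drops to a single bond, and C3-C5 goes from a triple to a double bond. The product, `C1=C(Cc2ccoc2)CN=N1`, holds a five-membered ring, and the furan ring stays attached through the methylene group.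

For what follows, bond orders are Wiberg bond orders in the IAO basis and charges are IAO charges, at B3LYP-D3(BJ)/def2-SVP. The forecaster reasoned that the carbon terminus C9 would be the more reactive end of partner A, so C9-C3 should be shorter and further along at the transition state than N4-C5. The forecaster argued that bonds to nitrogen would be longer and less developed in any case. The forecaster judged partner B an ordinary unactivated alkyne, and it reasoned that such an alkyne should react with partner A more slowly than an electron-poor one.

The optimised saddle point has C9-C3 at 2.24 Å and N4-C5 at 2.34 Å at the transition state. The forecast of 2.22 Å for C9-C3 came out 0.02 Å too short, which counts as a hit. On the second contact, the forecast of 2.42 Å for N4-C5 came out 0.08 Å too long, which counts as a hit. The ring bonds reach their final form at the other end of the path, with a C9-C3 distance of 1.49 Å at the product end of the path and an N4-C5 distance of 1.43 Å.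

How far has each bond come at the saddle point? The new contacts show a bond order of 0.31 for C9-C3 at the transition state and a bond order of 0.26 for N4-C5. In terms of change, C9-C3 stands at 30% of its change in bond order, and N4-C5 stands at 23% of its change in bond order. The pair has a synchronicity of 0.86 at the transition state. The blind forecast that C9-C3 would be further along than N4-C5 at the transition state has the numbers leaning in its favour: they put C9-C3 ahead, though not by enough on every measure for a firm call. Around the reacting ring the calculation has a bond order of 1.32 for C9-N2 at the transition state, a bond order of 2.57 for C3-C5 and a bond order of 2.30 for N2-N4. On average the two forming bonds stand at 27% of their change in bond order, and this is an early transition state. Across the whole path, along the path the bonds change in one stage.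

Which partner gives up electrons on the way to this point? Partner A has given up 0.09 e of charge at the transition state, and partner B has taken up 0.09 e of charge at the transition state.

Now the height of the climb. The setting, unless another is named: electronic energy, ωB97M-V/def2-TZVP//B3LYP-D3(BJ)/def2-SVP, the gas phase, with a barrier measured from the separated molecules. The calculation gives a barrier of 16.4 kcal/mol in electronic energy above the separated molecules at ωB97M-V/def2-TZVP//B3LYP-D3(BJ)/def2-SVP in the gas phase. The blind forecast of 21.0 kcal/mol for the barrier in electronic energy above the separated molecules at ωB97M-V/def2-TZVP//B3LYP-D3(BJ)/def2-SVP in the gas phase came out 4.6 kcal/mol too high.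

What does it cost to bend each partner into shape? The electronic distortion energy of partner B at B3LYP-D3(BJ)/def2-SVP in the gas phase, 10.2 kcal/mol, is smaller than that of partner A, 16.9 kcal/mol. Opposite this cost stands an electronic interaction energy of -14.1 kcal/mol between the two distorted partners at the transition state at B3LYP-D3(BJ)/def2-SVP in the gas phase.

Where does the step end? The closed ring comes with a reaction energy of -57.3 kcal/mol in electronic energy between the separate, relaxed molecules of the two sides at ωB97M-V/def2-TZVP//B3LYP-D3(BJ)/def2-SVP in the gas phase.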